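The forecaster had before it the two drawn molecules, the list of bonds that change, and the shape of the saddle point, an endo arrangement in which the reacting atoms make a ring of six. It had no energy, no distance and no bond order from any calculation. To fix the names, partner A is `[CH2:9]=[C:2](Cl)[CH:1]=[O:4]`, which bears C1, C2, O4 and C9, and partner B is `[CH:6]1=[CH:8]CC1`, which bears C6 and C8. The whole step reads `Cl[C:2](=[CH2:9])[CH:1]=[O:4].C1C[CH:6]=[CH:8]1>>Cl[C:2]1=[CH:1][O:4][C@@H:6]2CC[C@@H:8]2[CH2:9]1`. In partner A a chlorine atom stands on C2, which carries the methylene end C9 on one side and the aldehyde carbon C1 with its oxygen O4 on the other. Partner B is a ring of four carbon atoms with one double bond. As drawn, C9-C8 forms and O4-C6 forms, and a ring containing oxygen is closed onto the small carbocycle.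

From the structures the forecaster reasoned that partner A would be the partner that takes up electrons, with C9 as its electrophilic end. It thought that partner B would act as the nucleophile. The forecaster inferred that C8 should reach toward C9 early in the approach, so that the carbon-carbon bond would be the more advanced one at the saddle point. The carbon-oxygen bond was expected to remain the longer of the two. For the barrier, the forecaster argued that the small ring should make partner B more willing than an ordinary alkene, and that the chlorine should bring down the empty orbital of partner A. It therefore expected an intermediate height above the encounter complex. On the position of the saddle point, the forecaster reasoned that one bond would be partly made and the other hardly at all, and it concluded that the transition state would be central.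

The geometry comes first. The optimised saddle point has a single imaginary frequency of 510i cm-1, and the path runs in one stage. The carbon-carbon contact is found as C9-C8 at 2.00 Å at the transition state. For this distance, the forecast of 2.10 Å for C9-C8 is 0.10 Å longer than the calculated value and counts as a hit. The contact between oxygen and carbon appears as O4-C6 at 2.30 Å. The forecast of 2.50 Å for O4-C6 is 0.20 Å longer than the calculated value. For scale, the finished ring has C9-C8 at 1.53 Å at the product end of the path and O4-C6 at 1.42 Å.

The motion along the imaginary mode can be divided between the two contacts: C9-C8 makes up 84% of the stretching of the two forming bonds in the imaginary mode, while O4-C6 makes up 16% of the stretching of the two forming bonds in the imaginary mode.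

The orbital energies of the separate partners bear on the direction of electron flow: the gap from the HOMO of partner A to the LUMO of partner B at B3LYP-D3(BJ)/def2-SVP, 8.0 eV, is larger than the gap from the HOMO of partner B to the LUMO of partner A at B3LYP-D3(BJ)/def2-SVP, 4.5 eV. Before any charge is quoted, a convention is due: charges are IAO charges and bond orders are Wiberg bond orders in the IAO basis, at B3LYP-D3(BJ)/def2-SVP. At the saddle point itself, partner B has given up 0.20 e of charge at the transition state.

Next is the height of the barrier, and a further convention is needed: unless something else is named, an energy here is an electronic energy with zero-point energy at ωB97M-V/def2-TZVP on geometries from B3LYP-D3(BJ)/def2-SVP in the gas phase, and a barrier is counted from the complex of the two partners. The climb to the saddle point is a barrier in electronic energy with zero-point energy above the complex of the two partners at ωB97M-V/def2-TZVP//B3LYP-D3(BJ)/def2-SVP in the gas phase that comes to 23.3 kcal/mol. Against that number, the blind forecast of 22.0 kcal/mol for the barrier in electronic energy with zero-point energy above the complex of the two partners at ωB97M-V/def2-TZVP//B3LYP-D3(BJ)/def2-SVP in the gas phase lies 1.3 kcal/mol under the calculated value and counts as a hit. The step as a whole has a -27.7 kcal/mol reaction energy in electronic energy with zero-point energy between the minima at the two ends of the path at ωB97M-V/def2-TZVP//B3LYP-D3(BJ)/def2-SVP in the gas phase.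

What remains is how far the bonds have come at the top of the path. By the count of bond orders, C9-C8 has made 47% of its change in bond order at the transition state, and O4-C6 has made 24% of its change in bond order. Across both, the two forming bonds have made 36% of their change in bond order on average. Within the carbon and oxygen framework that is being reorganised, the calculation shows C9-C2 with a bond order of 1.40, C2-C1 with a bond order of 1.28 and C1-O4 with a bond order of 1.58. In partner B the former double bond stands as C8-C6 with a bond order of 1.43. As to where on the path the saddle point lies, the blind forecast that the transition state would be central does not hold: the saddle point is early.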